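`CC/[CH:4]=[N+:7](/C)[O-:6].FC[C:9]#[CH:5]`

The ring of atoms in which the bonds change, five of them, runs through C4, N7, O6, C5 and C9 in the step `CC/[CH:4]=[N+:7](/C)[O-:6].FC[C:9]#[CH:5]>>CC[C@@H:4]1[N:7](C)[O:6][CH:5]=[C:9]1CF`. As drawn, from left to right, this step is a 1,3-dipolar cycloaddition of a nitrone to an alkyne.

The left side holds two separate molecules. In the nitrone `CC/[CH:4]=[N+:7](/C)[O-:6]`, C4 and N7 are joined by a double bond, N7 carries the positive formal charge and O6 the negative one. An ethyl group stands on C4 and a methyl group on N7. The alkyne `FC[C:9]#[CH:5]` has its triple bond between C9 and C5: C5 is the terminal carbon and bears a hydrogen, while C9 is the inner carbon and bears the fluoromethyl group.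

The right side holds one molecule, the uncharged ring `CC[C@@H:4]1[N:7](C)[O:6][CH:5]=[C:9]1CF`, in which nitrogen and oxygen stand next to each other. Two bonds are new on this side. C4-C9 forms between the nitrone carbon and the inner alkyne carbon, and O6-C5 forms between the nitrone oxygen and the terminal alkyne carbon. C4-N7 drops to a single bond, and C9-C5 drops to a double bond. The formal charges on N7 and O6 are gone. C4 now carries four different groups and is drawn as one configuration of a stereocentre.

The two reaction energies told here are taken between the separate, relaxed molecules of the two sides, as the product side's energy less the reactant side's; in this class two molecules become one; the geometries, the harmonic frequencies and the energies all come from one level, B3LYP-D3(BJ)/def2-SVP in the gas phase; free energies are for ideal gases at 298.15 K, each species at 1 atm. For this step the calculation gives a reaction energy of -52.6 kcal/mol in electronic energy and of -35.5 kcal/mol in free energy: its correction is +17.1 kcal/mol. +14.1 kcal/mol is the entropy term by itself: two freely moving molecules have become one, which trades translation and rotation for vibration; zero-point energy and thermal enthalpy make up the other +3.0 kcal/mol of the correction. Over all 22,021 computed steps in which two molecules become one, whatever their class, none larger than 28 non-hydrogen atoms, the middle one of the corrections is +18.1 kcal/mol; four in five stay between +16.1 kcal/mol and +19.7 kcal/mol; without a class to go by, the estimate is the electronic reaction energy plus 18.1 kcal/mol, give or take 2.0 kcal/mol. The margin is too narrow for some kinds of joining, though, whose correction is only about 15 kcal/mol. In this one class 422 steps are counted: median correction +16.9 kcal/mol, four fifths of them between +15.4 kcal/mol and +18.3 kcal/mol; the step told here stands inside that range. With the class known, add 16.9 kcal/mol to a further step's electronic reaction energy to get the one in free energy, with a margin of 1.5 kcal/mol, that range's farthest reach from its median; what the margin covers is the correction's spread, not the error of a reaction energy. On this step, by the count of molecules alone, -52.6 kcal/mol plus 18.1 kcal/mol gives -34.5 kcal/mol, 1.0 kcal/mol from the computed -35.5 kcal/mol: inside the count's margin of 2.0 kcal/mol. By the class's median, -52.6 kcal/mol plus 16.9 kcal/mol, the estimate for this step is -35.7 kcal/mol: a gap of 0.2 kcal/mol to the computed -35.5 kcal/mol, inside the class's margin of 1.5 kcal/mol; on this step the class's rule is the closer of the two.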